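The reactant `[CH3:4][CH2:8][N:9]1C[C@H:6]1C` is a three-membered ring of two carbons and one nitrogen. The ring nitrogen N9 carries an ethyl group, made of the methylene C8 and the terminal carbon C4, and the ring carbon C6 carries a methyl group and the hydrogen H6. The other ring carbon is an unsubstituted methylene. With labels the step is `C[C@@H:6]1C[N:9]1[CH2:8][CH3:4]>>[CH2:4]=[CH2:8].[H][H].C[C:6]1=[N:9]C1`. Three products leave it: `[CH2:4]=[CH2:8]`, `[H][H]` and the unsaturated ring `C[C:6]1=[N:9]C1`. As drawn, C4-H4 breaks, C8-N9 breaks and C6-H6 breaks, while H4-H6 forms. C4-C8 rises to a double bond, and N9-C6 rises to a double bond inside the small ring. The six reacting atoms H4, C4, C8, N9, C6 and H6 close a ring at the transition state.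

What would one expect from these structures alone? The forecaster reasoned that nothing in the molecule would support the array of partial bonds. It reasoned that the three products should lie well above the reactant in energy, so that the transition state should be late. For an elimination that expels dihydrogen in one pass, a very high barrier was expected. On the sequence, the forecaster thought that C4-H4 would give way before C8-N9, because the motion of H4 toward H6 should be what builds the new double bond of the ethyl fragment. The forecaster held that C8-N9 would let go only once the hydrogen pair had been made. It therefore expected a single pass over one transition state that would show two distinguishable stages.

Two conventions are needed for following the path: what follows is electronic energy at B3LYP-D3(BJ)/def2-SVP in the gas phase wherever nothing else is named, with each barrier counted from the minimum at the reactant end of the path, and bond orders are Wiberg bond orders in the IAO basis and charges are IAO charges.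

Near the reactant end the things to look at are the gap between the two hydrogens and the link from the ethyl group to nitrogen. The calculation gives the following state of the molecule: 3% into the stretch of the path in which the bonds change, the electronic energy at B3LYP-D3(BJ)/def2-SVP in the gas phase stands at 33.3 kcal/mol above the minimum at the reactant end of the path; H4-H6 is 1.59 Å long (bond order 0.02), C4-H4 is 1.10 Å long (0.93), C8-N9 is 1.85 Å long (0.88), C6-H6 is 1.10 Å long (0.90).

From there the attention goes to all four bonds at once, up to the top of the profile. According to the calculation, 61% into that stretch the energy stands at 85.8 kcal/mol; H4-H6 is 0.89 Å long (bond order 0.60), C4-H4 is 1.60 Å long (0.28), C8-N9 is 2.21 Å long (0.31), C6-H6 is 1.58 Å long (0.27). This point is the saddle point of the path. On its position, the blind forecast that the transition state would be late holds: judged by how far the bond changes have come, the transition state is late. The guess that C8-N9 would let go only once the hydrogen pair had been made does not hold: here C8-N9 is already mostly broken while H4-H6 is still forming.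

How high is the climb? The calculation gives a barrier of 85.8 kcal/mol in electronic energy above the minimum at the reactant end of the path at B3LYP-D3(BJ)/def2-SVP in the gas phase. On the same geometries a second treatment gives a barrier of 91.9 kcal/mol in electronic energy above the minimum at the reactant end of the path at ωB97M-V/def2-TZVP//B3LYP-D3(BJ)/def2-SVP in the gas phase. As to the height, the blind forecast of 88.0 kcal/mol for the barrier in electronic energy above the minimum at the reactant end of the path at B3LYP-D3(BJ)/def2-SVP in the gas phase came out 2.2 kcal/mol too high.

There remains the question of how the bond changes are spread over the path. For the two bonds from carbon to hydrogen the calculation is explicit: along the path C4-H4 and C6-H6 change together. On the sequence of the ethyl fragment's two breaking bonds, the blind forecast that C4-H4 would change before C8-N9 along the path gets no firm call: the printed numbers point both ways, with C8-N9 stretching first but C4-H4 slightly ahead in loss of bond order at the saddle point. On the shape of the path, the forecast that the path would run in two stages does not hold: the path runs in one stage.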